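The bonds at stake are read from `C/[CH:1]=[CH:6]/[N-:4][N+:7]#[C:8]c1ccc(C#N)cc1>>C[C@H:1]1[CH:6]=[N:4][N:7]=[C:8]1c1ccc(C#N)cc1`: C8-C1 forms, and the drawing marks none as breaking. C1-C6 drops to a single bond and N4-C6 rises to a double bond, while C8-N7 goes from the triple bond of the drawing to a double bond. C1 carries the methyl group and C8 the cyanophenyl group. The reactant has a formal negative charge on N4 and a formal positive charge on N7, and the product carries no formal charge. The product is a five-membered ring. The step drawn here, read from left to right, is a 1,5-electrocyclisation of an N-vinyl nitrile imine.

How close are C8 and C1 at the saddle point, and how has the bonding around the chain changed there? Does charge shift at the two carbon ends of the new bond? How high is the barrier, and where does the step end?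

The optimised path has C8-C1 at 2.41 Å at the transition state and C8-C1 at 1.51 Å at the product end of the path. Here the charges are IAO charges and the bond orders are of Wiberg's kind, in the IAO basis, at B3LYP-D3(BJ)/def2-SVP. C8-C1 has made 27% of its change in bond order at the transition state, with a C8-C1 bond order of 0.32. On the side of C6, the saddle point shows an N4-C6 bond order of 1.35 and a C6-C1 bond order of 1.52. On the side of N7, it shows a C8-N7 bond order of 1.93 and an N4-N7 bond order of 1.37. This is an early transition state, and the path has a single stage.

For the two carbon ends, the reactant holds 0.04 e on C8 at the reactant end of the path and -0.18 e on C1. The saddle point holds 0.02 e on C8 at the transition state and -0.18 e on C1.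

Now the energies: what follows is free energy (low modes after Grimme, 1 atm) at ωB97M-V/def2-TZVP on geometries from B3LYP-D3(BJ)/def2-SVP in the gas phase, with each barrier counted from the minimum at the reactant end of the path, wherever nothing else is named. The calculation gives a 13.3 kcal/mol barrier above the minimum at the reactant end of the path, in free energy (low modes after Grimme, 1 atm) at ωB97M-V/def2-TZVP//B3LYP-D3(BJ)/def2-SVP in the gas phase. Does a continuum of acetonitrile alter the height? At B3LYP-D3(BJ)/def2-SVP, in electronic energy, the SMD (solvation model based on density) continuum model of acetonitrile in place of the gas phase moves the barrier, counted from the reactant at its lowest located minimum, by 0.5 kcal/mol: the two values count as about the same. The ring closure ends with a reaction energy of -46.6 kcal/mol between the minima at the two ends of the path, in free energy (low modes after Grimme, 1 atm) at ωB97M-V/def2-TZVP//B3LYP-D3(BJ)/def2-SVP in the gas phase.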